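A: Start from the drawing, `C#[C:9][C@H:7](C)/[N:5]=[NH+:4]\[CH-:8]O`. C7 is a stereocentre that carries a methyl group, a hydrogen, the alkynyl carbon C9 and the nitrogen N5. N5 is doubly bonded to N4, which bears a hydrogen and a formal positive charge. N4 is joined to C8, a carbon with a formal negative charge, one hydrogen and a hydroxyl group.

B: And C9 is the inner carbon of a terminal alkyne. What does the product look like?

A: It is `C#[C:9][CH:8](O)[NH:4]/[N:5]=[CH:7]/C`. The ethynyl group now sits on C8, beside the hydroxyl group. N4 is a neutral nitrogen with one hydrogen, and C7 keeps its methyl group and its hydrogen.

B: So the ethynyl group travels along the chain C7, N5, N4, C8, from one end to the other. Name the bonds.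

A: C8-C9 forms. C7-C9 breaks. As drawn, the bond C7-N5 rises to a double bond, N5-N4 drops to a single bond, and the formal charges on N4 and C8 are gone.

B: Then I have three questions. Where on the path does the transition state lie? How high is it? And which of the two bonds to C9 changes ahead of the other, the new one or the old one?

A: Two conventions before any number. For the bonds, bond orders are Wiberg bond orders in the IAO basis. For the heights, energies are given in electronic energy at B3LYP-D3(BJ)/def2-SVP in the gas phase, unless something else is named, and a barrier is counted from the minimum at the reactant end of the path.

B: Good. Go straight to the top of the path and look at C9, held between its two carbon neighbours. How long are the two contacts there?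

A: According to the calculation, at 32% of the stretch of the path in which the bonds change the electronic energy at B3LYP-D3(BJ)/def2-SVP in the gas phase is 19.5 kcal/mol above the minimum at the reactant end of the path, with C8-C9 at 1.95 Å (bond order 0.43), C7-C9 at 1.59 Å (0.85).

B: Is that point the saddle itself?

A: Yes, the transition state lies at 32% of the stretch of the path in which the bonds change.

B: Then the height. I want it from the geometry's own method and from the second functional, side by side.

A: The climb comes out as a 19.5 kcal/mol barrier in electronic energy above the minimum at the reactant end of the path at B3LYP-D3(BJ)/def2-SVP in the gas phase. The single-point treatment on the same geometries yields a 22.1 kcal/mol barrier in electronic energy above the minimum at the reactant end of the path at ωB97M-V/def2-TZVP//B3LYP-D3(BJ)/def2-SVP in the gas phase.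

B: Now follow C9 to the other end of the stretch. There I would look at the same two distances again, and at where the energy stands relative to the starting minimum.

A: Close to the product end, at 97% of the stretch of the path in which the bonds change the electronic energy at B3LYP-D3(BJ)/def2-SVP in the gas phase is 2.5 kcal/mol below the minimum at the reactant end of the path, with C8-C9 at 1.51 Å (bond order 0.97), C7-C9 at 2.31 Å (0.09).

B: The reader can set the two points against each other. That leaves my third question, the sequence of the two bonds to C9 over the whole path.

A: The computed bond orders settle it: along the path C8-C9 changes before C7-C9.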